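Student: How high does the barrier of this fragmentation come out, and what does its transition state look like, compared with what one can say from the drawing alone?

Let us begin with what the forecaster could see. It had the drawn structures, the list of bonds that change, the method and the medium. It had no energy, no length and no bond order from the calculation.

The starting molecule is `[H]/N=[C:8](\[NH2:6])[CH:7](C)C[C:1](O)=[O:2]`. C7 is a saturated carbon that carries a methyl group, the amidine carbon C8 and a methylene group, and that methylene group leads on to the carboxylic carbon C1. In the step, C7-C8 breaks and C7-C1 forms, so a three-membered ring closes in the product `C[CH:7]1C[C:1]1(O)[OH:2]`. H6 changes its place as well: N6-H6 breaks and O2-H6 forms. What leaves is `N=[C:8]=[NH:6]`. The reacting atoms form a ring of six atoms at the saddle point.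

From these structures the forecaster reasoned toward a costly step. It reasoned that C7 is an ordinary saturated carbon and would have little push behind its attack on C1. The forecaster thought that closing a three-membered ring would pinch the geometry. It reasoned that C7-C8 is a normal single bond and should be weakened only slightly by the amidine next to it. The methyl group on C7 was expected to help only mildly. The forecaster judged that the products would lie above the open acid, and it concluded that the transition state would be late. For the hydrogen transfer the forecaster pictured the bond from N6 to H6 as substantially stretched, and it expected the bond from O2 to H6 to be already fairly short.

Now to the calculation, starting with the geometry. At the reactant end the optimised structure has N6-H6 at 1.02 Å at the reactant end of the path and C7-C8 at 1.53 Å. Moving on to the saddle point, the hydrogen is found with N6-H6 at 1.30 Å at the transition state. On that distance, the forecast of 1.35 Å for N6-H6 was 0.05 Å too long, which counts as a hit. On the oxygen side the same structure shows O2-H6 at 1.14 Å. The forecast of 1.18 Å for O2-H6 was 0.04 Å too long, which counts as a hit. The two carbon-carbon distances complete the six-atom ring, with C7-C1 at 1.90 Å and C7-C8 at 2.40 Å.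

How far has each bond come at that point? One convention is needed here: the bond orders are of Wiberg's kind, in the IAO basis and the charges are IAO charges, at B3LYP-D3(BJ)/def2-SVP. For the ring closure, C7-C1 has covered 53% of the way to its product bond order at the transition state, and for the bond that releases the small fragment, C7-C8 has covered 72% of the way to its product bond order. For the hydrogen, N6-H6 has covered 56% of the way to its product bond order, and O2-H6 has covered 55% of the way to its product bond order. Looking at the set as a whole, on average the four forming and breaking bonds stand at 59% of their change in bond order, and the calculation assigns a synchronicity of 0.93 at the transition state. As for the course of the path, the path runs in one stage, and along the path N6-H6 and C7-C1 change together. Concerning where the saddle point lies, the blind forecast that the transition state would be late does not hold: this is a central transition state.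

What remains is the energy. Another convention comes in at this stage: unless something else is named, an energy here is an electronic energy at M06-2X/def2-TZVP on geometries from B3LYP-D3(BJ)/def2-SVP in the gas phase, and a barrier is counted from the minimum at the reactant end of the path. Between the two ends the calculation finds a 51.1 kcal/mol reaction energy in electronic energy between the minima at the two ends of the path at M06-2X/def2-TZVP//B3LYP-D3(BJ)/def2-SVP in the gas phase. For the climb itself there is a barrier of 92.7 kcal/mol in electronic energy above the minimum at the reactant end of the path at B3LYP-D3(BJ)/def2-SVP in the gas phase. A second functional on the same geometries yields a barrier of 98.3 kcal/mol in electronic energy above the minimum at the reactant end of the path at ωB97M-V/def2-TZVP//B3LYP-D3(BJ)/def2-SVP in the gas phase. The value to set against the estimate is a barrier of 94.3 kcal/mol in electronic energy above the minimum at the reactant end of the path at M06-2X/def2-TZVP//B3LYP-D3(BJ)/def2-SVP in the gas phase. The blind forecast of 68.0 kcal/mol for the barrier in electronic energy above the minimum at the reactant end of the path at M06-2X/def2-TZVP//B3LYP-D3(BJ)/def2-SVP in the gas phase was 26.3 kcal/mol too low.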